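Which way round does `[CH:6]#[N+:1][CH2-:8]` add to `FC(F)(F)C(F)(F)[CH:5]=[CH2:3]`, and what do the transition states of the two orientations show?

Both paths share their starting structures and their kind of change. The chain C6, N1, C8 offers two carbon ends: C6 carries one hydrogen and C8 carries two. The alkene offers two carbons as well: C5, which bears the pentafluoroethyl group, and C3, its methylene end. Each path makes two new carbon-carbon bonds in one reaction step, one at each end of the chain, and C5-C3 drops to a single bond. N1 stands between C6 and C8 and ends up in the ring on both paths. Each product carries a five-membered ring with one nitrogen and one carbon-nitrogen double bond.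

The fork lies in which end meets which. On path 2, `[CH:6]#[N+:1][CH2-:8].FC(F)(F)C(F)(F)[CH:5]=[CH2:3]>>FC(F)(F)C(F)(F)[C@H:5]1[CH:6]=[N:1][CH2:8][CH2:3]1`, C6-C5 and C8-C3 form, and in `FC(F)(F)C(F)(F)[C@H:5]1[CH:6]=[N:1][CH2:8][CH2:3]1` the group-bearing carbon C5 is bonded to C6, the carbon of the double bond to nitrogen. On path 1, `[CH:6]#[N+:1][CH2-:8].FC(F)(F)C(F)(F)[CH:5]=[CH2:3]>>FC(F)(F)C(F)(F)[C@H:5]1[CH2:8][N:1]=[CH:6][CH2:3]1`, C6-C3 and C8-C5 form, and in `FC(F)(F)C(F)(F)[C@@H:5]1[CH2:3][CH:6]=[N:1][CH2:8]1` the group-bearing carbon C5 is bonded to the methylene carbon C8.

Three things are open. How far have the new bonds come at each transition state? Are the two bonds of a path equally far along? And how high is each barrier?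

Distances and progress come path by path. The bond orders are of Wiberg's kind, in the IAO basis, at B3LYP-D3(BJ)/def2-SVP.

Path 2 joins C6 to C5 and C8 to C3. For these two bonds, C6-C5 at the transition state of path 2, 2.45 Å, and C8-C3, 2.48 Å, are about the same. As for progress, the two forming bonds have made 22% of their change in bond order on average at the transition state of path 2.

Path 1 joins C6 to C3 and C8 to C5. Here C8-C5 at the transition state of path 1, 2.60 Å, is longer than C6-C3, 2.36 Å. As for progress on this path, the two forming bonds have made 21% of their change in bond order on average at the transition state of path 1.

With the geometries in hand the question turns to energy, and what follows is electronic energy at ωB97M-V/def2-TZVP on geometries from B3LYP-D3(BJ)/def2-SVP in the gas phase, with each barrier counted from the separated molecules, wherever nothing else is named. Set side by side, the barrier in electronic energy above the separated molecules at ωB97M-V/def2-TZVP//B3LYP-D3(BJ)/def2-SVP in the gas phase on path 2, 2.0 kcal/mol, and that on path 1, 1.2 kcal/mol, are about the same. The barrier in electronic energy above the separated molecules at ωB97M-V/def2-TZVP//B3LYP-D3(BJ)/def2-SVP in the gas phase of path 1 and that of path 2 lie 0.8 kcal/mol apart, which counts as about the same. On the verdict, path 1 and path 2 lie too close to name a winner.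

What, then, sets the two transition states apart? Take their position on the path: the transition state is early in both paths. Next comes the mean progress of the forming bonds: the mean share of their change in bond order that the two forming bonds have made at the transition state of path 2, 22%, and that at the transition state of path 1, 21%, are about the same. And how evenly do the two new bonds of a path form? The synchronicity at the transition state of path 1, 0.87, is smaller than that at the transition state of path 2, 0.93. On the order of the new bonds, at the transition state of path 2, C8-C3 and C6-C5 are about equally far along.

What of the two products? The reaction energy in electronic energy between the separate, relaxed molecules of the two sides at ωB97M-V/def2-TZVP//B3LYP-D3(BJ)/def2-SVP in the gas phase on path 2, -78.1 kcal/mol, is higher than that on path 1, -79.4 kcal/mol.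

The same structures also carry a second pair of energies. The calculation gives a -1.1 kcal/mol barrier in electronic energy above the separated molecules at B3LYP-D3(BJ)/def2-SVP in the gas phase on path 2. Beside it stands a -2.1 kcal/mol barrier in electronic energy above the separated molecules at B3LYP-D3(BJ)/def2-SVP in the gas phase on path 1.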